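The bonds to make and break come straight off the labels in `C=CC[N+:9](=[CH2:7])[O-:2].COC[C:6]#[CH:4]>>C=CC[N:9]1[CH2:7][C:6](COC)=[CH:4][O:2]1`. The step drawn here, read from left to right, is a 1,3-dipolar cycloaddition of a nitrone to an alkyne. Two bonds form: C7-C6 and O2-C4. Every atom of both molecules stays in the one product, with nothing split off.

On the left, `C=CC[N+:9](=[CH2:7])[O-:2]` is the nitrone: N9 carries the formal plus charge, O2 carries the formal minus charge, and C7 is a methylene end double-bonded to N9. N9 also bears an allyl group. Its partner `[CH:4]#[C:6]COC` is a terminal alkyne, with the triple bond between C6 and C4. C4 carries the terminal hydrogen and C6 carries a methoxymethyl group.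

On the right, `C=CC[N:9]1[CH2:7][C:6](COC)=[CH:4][O:2]1` is a single neutral molecule with a five-membered ring made of N9, C7, C6, C4 and O2. C7-N9 drops to a single bond, and C6-C4 goes from a triple bond to the ring's double bond. The formal charges on N9 and O2 are gone from the drawing. Note how the ends pair up: the methylene carbon C7 bonds to C6, the alkyne carbon with the methoxymethyl group, and O2 bonds to C4, the alkyne carbon with the hydrogen.

In this class two molecules become one; geometries, harmonic frequencies and energies are all computed at B3LYP-D3(BJ)/def2-SVP in the gas phase; a reaction energy here is the product side's energy less the reactant side's, taken between the separate, relaxed molecules of the two sides; free energies are for ideal gases at 298.15 K, each species at 1 atm. For this step the calculation gives a reaction energy of -52.8 kcal/mol in electronic energy and of -35.7 kcal/mol in free energy: its correction is +17.1 kcal/mol. The entropy term alone comes to +14.0 kcal/mol: the product is one molecule where two moved and turned freely, and that motion is now vibration; the rest of the correction, +3.1 kcal/mol, is zero-point energy and thermal enthalpy. Leaving the class aside and counting all 22,021 computed steps in which two molecules become one, none larger than 28 non-hydrogen atoms, around a median of +18.1 kcal/mol, four in five of the corrections lie from +16.1 kcal/mol to +19.7 kcal/mol; without a class to go by, the estimate is the electronic reaction energy plus 18.1 kcal/mol, give or take 2.0 kcal/mol. That count is mostly of cycloadditions, though, and a whole class of any kind can lie outside its margin, often at about 15 kcal/mol. +16.9 kcal/mol is the median correction of 422 counted steps of this one class; four in five of them lie from +15.4 kcal/mol to +18.3 kcal/mol; this step lies inside that range. Knowing the class sharpens the estimate: add 16.9 kcal/mol to the electronic reaction energy of a further step to reach the one in free energy, margin 1.5 kcal/mol, that range's farthest reach from its median; such a margin covers the correction alone and says nothing of how accurate either reaction energy is. This step by the coarser rule: -34.7 kcal/mol, against -35.7 kcal/mol from the calculation, a gap of 1.0 kcal/mol, inside that rule's margin of 2.0 kcal/mol. The class's rule, worked likewise: -52.8 kcal/mol plus 16.9 kcal/mol gives -35.9 kcal/mol, 0.2 kcal/mol from the computed -35.7 kcal/mol, inside the class's margin of 1.5 kcal/mol; here the class's rule comes nearer.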